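`CC(C)[C:4]#[N+:1][O-:7].C[C:9]#[C:2]Br>>CC(C)[c:4]1[n:1][o:7][c:2](Br)[c:9]1C` and `CC(C)[C:4]#[N+:1][O-:7].C[C:9]#[C:2]CO>>CC(C)[c:4]1[n:1][o:7][c:2](CO)[c:9]1C`.

The pair shown is made of two reactions of a single class: each time, from left to right as drawn, a 1,3-dipolar cycloaddition of a nitrile oxide to an alkyne.

Same in both reactions: the left-hand side holds the nitrile oxide, with its isopropyl group on C4 and the chain C4, N1, O7, plus an alkyne whose triple bond joins C9, bearing a methyl group, to C2. The right-hand side of each is one molecule, a five-membered ring of C4, N1, O7, C2 and C9. Two bonds form, the same two in both members: C4-C9 and O7-C2. They close the ring. Gone on the right-hand side: the triple bonds C4-N1 and C9-C2, each drawn as a double bond in the ring, and the formal charges on N1 and O7. No atom parts from a neighbour it had on the left-hand side. The one change between the members is the group on C2. In the bromo member that group is a bromine atom; in the hydroxymethyl member it is a hydroxymethyl group, attached through its methylene carbon. Either way the group sits directly on C2, an atom whose bonds change: at the end of the alkyne on the left-hand side, and on the ring, next to O7 and C9, on the right-hand side.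

The four numbers rest on the structures optimised at B3LYP-D3(BJ)/def2-SVP, on which the harmonic frequencies are computed at the same level; the reaction energies compared come from the single level B3LYP-D3(BJ)/def2-SVP, for the gas phase; lower means further towards the negative; at 1.0 kcal/mol or less apart, two reaction energies are too close to call; right-hand side less left-hand side, taken between the separate, relaxed molecules of the two sides: that is either member's reaction energy; the conditions behind a free energy are an ideal gas at 1 atm for each molecule, and 298.15 K; two molecules end as one in both reactions: translation and rotation are given up for vibration, a loss of entropy that the free energy counts and the electronic energy does not.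

For the reaction energy in electronic energy the calculation returns -81.5 kcal/mol for the bromo member and -80.5 kcal/mol for the hydroxymethyl member; neither is named as the lower, since 1.0 kcal/mol is too close to call.

The reaction energies in free energy are -64.6 kcal/mol (the bromo member) and -60.7 kcal/mol (the hydroxymethyl member); the two differ by 3.9 kcal/mol, with the bromo member the lower.

The difference, the hydroxymethyl member's reaction energy less the bromo member's, is itself a reaction energy: that of a formal exchange, the hydroxymethyl member's reaction run forwards and the bromo member's run backwards.

The step from electronic energy to free energy changes the reaction energy of the bromo member by +16.9 kcal/mol and that of the hydroxymethyl member by +19.8 kcal/mol; the difference between the two changes by 2.9 kcal/mol, from +1.0 kcal/mol to +3.9 kcal/mol.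

From 172 reactions of this class 245 pairs were formed and counted: by size, reaction energies shift by 17.8 kcal/mol in the median and differences change by 0.7 kcal/mol; eight in ten differences change by no more than 1.3 kcal/mol; of 156 pairs with a lower member in electronic energy, that member is still the lower in free energy in 143, the other one in none, and the call is too close in 13; this pair was itself counted for the class.

On a further pair from this class, estimate the difference in free energy by the one in electronic energy; eight times out of ten the two lie within 1.3 kcal/mol; of the 156 ranked pairs the ranking survives in 143; single reaction energies are shifted at least twice as much, 17.8 kcal/mol against 0.7 kcal/mol in the median; the counts compare one setting with the other and give no verdict on the harmonic treatment.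

The rule, applied to this pair, misses by 2.9 kcal/mol, outside the 1.3 kcal/mol allowed; the call is too close in electronic energy; in free energy the lower reaction energy belongs to the bromo member.

How often such an estimate holds was counted on some computed cases of the class; for further cases it may hold less often.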